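`C[CH2:3][OH:7].FC(F)(F)[C:8](C1CCCC1)=[O:1]`

C8 carries a trifluoromethyl group and a cyclopentyl ring, and a double bond joins it to O1. C3 carries a methyl group, O7 and H3, and O7 carries H7. I write the whole step as drawn: `C[CH2:3][OH:7].FC(F)(F)[C:8](C1CCCC1)=[O:1]>>C[CH:3]=[O:7].FC(F)(F)[C@H:8](C1CCCC1)[OH:1]`. I commit to the bookkeeping. H3-C3 breaks and H3-C8 forms. O7-H7 breaks and H7-O1 forms. C3-O7 rises to a double bond, and C8-O1 drops to a single bond.

As drawn, from left to right, this step is an uncatalysed transfer of two hydrogens from an alcohol to a carbonyl group.

The forecaster reasoned that the trifluoromethyl group would make C8 a good hydride acceptor and would leave the carbonyl unhappy. It reasoned that saturating that carbonyl should gain more than forming the aldehyde on the other side would cost, and that the step should run downhill. The forecaster judged that a cyclic double transfer with no catalyst in the gas phase would be intrinsically hard, and that the trifluoromethyl group would ease it somewhat.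

Now I fix my terms: here the level is ωB97M-V/def2-TZVP//B3LYP-D3(BJ)/def2-SVP in the gas phase, energies are told in electronic energy and a barrier is measured from the separated molecules, save where something else is named. The calculation finds a 24.5 kcal/mol barrier at ωB97M-V/def2-TZVP//B3LYP-D3(BJ)/def2-SVP in the gas phase, in electronic energy, above the separated molecules. For the climb itself, the blind forecast of 32.0 kcal/mol for the barrier in electronic energy above the separated molecules at ωB97M-V/def2-TZVP//B3LYP-D3(BJ)/def2-SVP in the gas phase turned out 7.5 kcal/mol too high.

That is my bare starting value, and I go through the kinds of energy one at a time. Next comes a 21.6 kcal/mol barrier at ωB97M-V/def2-TZVP//B3LYP-D3(BJ)/def2-SVP in the gas phase, in electronic energy with zero-point energy, above the separated molecules. The enthalpy of activation is the heat content of the saddle point minus that of the starting molecules, with zero-point and thermal energy included. For that kind I write down a 20.8 kcal/mol barrier at ωB97M-V/def2-TZVP//B3LYP-D3(BJ)/def2-SVP in the gas phase, in enthalpy, above the separated molecules. Now free energy, where I note a 34.6 kcal/mol barrier at ωB97M-V/def2-TZVP//B3LYP-D3(BJ)/def2-SVP in the gas phase, in free energy (harmonic, 1 atm), above the separated molecules. The low modes are my next switch, and they bring a 34.9 kcal/mol barrier at ωB97M-V/def2-TZVP//B3LYP-D3(BJ)/def2-SVP in the gas phase, in free energy (low modes after Grimme, 1 atm), above the separated molecules. The standard state is the remaining switch, so I take the harmonic case again. Here I have a 32.7 kcal/mol barrier at ωB97M-V/def2-TZVP//B3LYP-D3(BJ)/def2-SVP in the gas phase, in free energy (harmonic, 1 M), above the separated molecules. I finish this list with a 33.0 kcal/mol barrier at ωB97M-V/def2-TZVP//B3LYP-D3(BJ)/def2-SVP in the gas phase, in free energy (low modes after Grimme, 1 M), above the separated molecules.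

Now the zero of the count moves from the separated molecules to the complex of the two partners. From there the calculation has a 30.6 kcal/mol barrier at ωB97M-V/def2-TZVP//B3LYP-D3(BJ)/def2-SVP in the gas phase, in electronic energy, above the complex of the two partners. The same zero in free energy gives a 27.7 kcal/mol barrier at ωB97M-V/def2-TZVP//B3LYP-D3(BJ)/def2-SVP in the gas phase, in free energy (low modes after Grimme, 1 M), above the complex of the two partners.

I turn to the two zeros themselves, at the level of the geometries. As for the gap between them, counted from the complex of the two partners the barrier in electronic energy at B3LYP-D3(BJ)/def2-SVP in the gas phase is 10.9 kcal/mol higher than counted from the separated molecules. The depth of the complex is no sharp number here: in a double-zeta basis close partners borrow each other's basis functions, and that lowers both the complex and the transition state by a few kcal/mol against the separated molecules.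

That leaves where the step leads. The step has a reaction energy of -5.3 kcal/mol at ωB97M-V/def2-TZVP//B3LYP-D3(BJ)/def2-SVP in the gas phase, in electronic energy, between the separate, relaxed molecules of the two sides. The blind forecast of -9.0 kcal/mol for the reaction energy in electronic energy between the separate, relaxed molecules of the two sides at ωB97M-V/def2-TZVP//B3LYP-D3(BJ)/def2-SVP in the gas phase turned out 3.7 kcal/mol too low. The path has a reaction energy of -8.6 kcal/mol at ωB97M-V/def2-TZVP//B3LYP-D3(BJ)/def2-SVP in the gas phase, in electronic energy, between the minima at the two ends of the path. The same path shows a reaction energy of -7.9 kcal/mol at B3LYP-D3(BJ)/def2-SVP in the gas phase, in electronic energy, between the minima at the two ends of the path.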